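`C/[N:8]=[CH:9]/[O:4][C:6](=O)c1cccc(Cl)c1`

Notes on the groups at the reacting atoms, as drawn: N8 carries a methyl group, C9 carries one hydrogen, and C6 is a carbonyl carbon with a benzene ring on it, the chlorine meta to that attachment. With labels, the step is `C/[N:8]=[CH:9]/[O:4][C:6](=O)c1cccc(Cl)c1>>C[N:8]([CH:9]=[O:4])[C:6](=O)c1cccc(Cl)c1`. The step drawn here, read from left to right, is a Mumm rearrangement.

On the left stands one neutral molecule, with a chain of four reacting atoms running N8, C9, O4, C6. N8 is double-bonded to C9, C9 is single-bonded to O4, and O4 is single-bonded to C6. N8 and C6 share no bond here. On the right stands an isomer of it, an imide: N8 has three carbon partners, namely the methyl carbon, C9 and C6. C9, with its hydrogen and O4, is a formyl group, and C6 with its ring is a chlorobenzoyl group. New on the product side is N8-C6, which joins the two ends of the chain. O4-C6 is gone: C6 passes from O4 to N8. C9-O4 rises to a double bond, and C9-N8 drops to a single bond.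

A reaction energy is the difference between the reactant and the product, each at its lowest located minimum; both levels are run on one set of geometries, from B3LYP-D3(BJ)/def2-SVP; the energies are electronic, in the gas phase. The reaction energy of this step is -19.3 kcal/mol at B3LYP-D3(BJ)/def2-SVP, -17.6 kcal/mol at ωB97M-V/def2-TZVP: the reaction energy shifts by +1.7 kcal/mol. Within the class, over 147 counted steps, the same change of level shifts the reaction energy by +2.3 kcal/mol in the median, by +1.5 kcal/mol to +3.1 kcal/mol in eight of ten; this step, one of those counted, lies inside that span. Given a further step of the class, add 2.3 kcal/mol to the value at B3LYP-D3(BJ)/def2-SVP, and the result estimates that step's reaction energy at ωB97M-V/def2-TZVP; 0.8 kcal/mol is the margin (how far that span reaches from its median); the margin is on the shift between the two levels alone, not on how accurate either level is. On this step: -19.3 kcal/mol plus 2.3 kcal/mol gives -17.0 kcal/mol; the value computed at ωB97M-V/def2-TZVP is -17.6 kcal/mol; the difference, 0.6 kcal/mol, is inside the margin.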